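The forecaster could see the two reactants, `CC(C)=[C:8](C)[NH2:1]` and `O=[C:2]=[O:9]`, the single product `CC(C)=[C:8](C)[O:9][C:2](=O)[NH2:1]`, and the list of bonds that change. It could see no energy, no distance and no bond order. As drawn, C2-N1 forms, C8-O9 forms and C8-N1 breaks. The reacting atoms N1, C2, O9 and C8 make up a ring of four atoms at the transition state. C8 is a carbon of the double bond and carries a methyl group; the other carbon of that double bond carries two methyl groups.

On the height of the barrier, the forecaster reasoned that substitution at a carbon of a double bond inside so small a ring would be poorly aligned. It thought that the bond from C8 to nitrogen should be strong and that conjugation of the nitrogen lone pair with the double bond would have to be given up. The forecaster argued that the methyl groups would make C8 a poor target for the incoming oxygen. It also expected the bending of the second reactant to cost energy. The forecaster concluded that the barrier should be very high.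

On the look of the transition state, the forecaster assumed that the two sides would lie close in energy, so that the saddle point should be neither clearly early nor clearly late. It expected the contact between nitrogen and C2 to be the easy one, so that this bond should be nearly made at the saddle point. The forecaster judged the shift of C8 from nitrogen to oxygen to be the hard part, and it expected the new bond to oxygen to be still long. With one bond almost made and the other about half made, the forecaster pictured a central transition state.

Bond orders (Wiberg, IAO basis) and IAO charges are ours, at B3LYP-D3(BJ)/def2-SVP on the geometries of the RGD1 data set. The saddle point and the energies are that set's own: electronic energies at B3LYP-D3/TZVP in the gas phase, each side as the set optimised it, each molecule on its own. The set assigned the saddle point to this reaction with a trained classifier, and it reports no path followed from it at a DFT level.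

The geometry of the saddle point comes before its energy. For the bond between nitrogen and the carbon of the second reactant, the optimised structure has a C2-N1 distance of 1.51 Å at the transition state. The forecast of 1.55 Å for C2-N1 was 0.04 Å too long, which counts as a hit. At the vinylic carbon the incoming oxygen stands at a C8-O9 distance of 1.91 Å. For that contact, the forecast of 1.90 Å for C8-O9 was 0.01 Å too short, which counts as a hit. The departing nitrogen is found at a C8-N1 distance of 1.93 Å.

The bond orders describe the same picture in another measure. On the two forming bonds: C2-N1 has made 72% of its change in bond order, and C8-O9 has made 43% of its change in bond order. For the breaking bond, C8-N1 has made 58% of its change in bond order. The fourth side of the ring appears as C2-O9 with a bond order of 1.33. Over the whole set, the three forming and breaking bonds have made 58% of their change in bond order on average. As to where the saddle point lies between the two sides, the blind forecast that the transition state would be central holds: the saddle point is central.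

The energies remain. Between reactants and product the calculation finds a 2.8 kcal/mol reaction energy. The back reaction meets a reverse barrier of 63.6 kcal/mol above the product. In the forward direction the saddle point stands as a 66.4 kcal/mol barrier above the separate reactants. On this quantity, the blind forecast of 66.0 kcal/mol for the barrier was 0.4 kcal/mol too low, which counts as a hit.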